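Note to self, the bonds to track, with labels as in `O=[C:5]1[CH:8]=[C:3](C(F)(F)F)[C@H:6]1c1ccco1>>O=[C:5]=[CH:8]/[C:3](C(F)(F)F)=[CH:6]\c1ccco1`. C5-C6 breaks. C5-C8 rises to a double bond. C3-C6 rises to a double bond. C8-C3 drops to a single bond.

The drawn ring has four carbons: C5 carries the oxygen, C8 a hydrogen, C3 the trifluoromethyl group, and C6 a hydrogen and the furan ring. On the right of the arrow the ring is gone. C5 sits between the oxygen and C8 with a double bond to each, while C3 and C6 share a double bond, with the furan ring on C6 and the trifluoromethyl group still on C3.

As drawn, from left to right, this step is an electrocyclic ring opening of a cyclobutenone to a vinylketene.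

The saddle point and the minima on both sides were optimised at B3LYP-D3(BJ)/def2-SVP, and every other level here is a single point on those geometries. Open questions for later: how high is the barrier to breaking C5-C6, and how far does that number differ from level to level? Where does the open chain end up against the ring?

Convention for these notes: what follows is electronic energy at B3LYP-D3(BJ)/def2-SVP in the gas phase wherever nothing else is named, with each barrier counted from the minimum at the reactant end of the path. On the geometry's own level, the opening has to pass a 24.6 kcal/mol barrier in electronic energy above the minimum at the reactant end of the path at B3LYP-D3(BJ)/def2-SVP in the gas phase.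

Now the single points, one at a time. The first of them gives a 25.2 kcal/mol barrier in electronic energy above the minimum at the reactant end of the path at B3LYP/def2-SVP//B3LYP-D3(BJ)/def2-SVP in the gas phase. Next in line comes a 23.0 kcal/mol barrier in electronic energy above the minimum at the reactant end of the path at B3LYP-D3(BJ)/def2-TZVP//B3LYP-D3(BJ)/def2-SVP in the gas phase. The remaining two levels share a basis set. One of this pair puts the opening at a 27.7 kcal/mol barrier in electronic energy above the minimum at the reactant end of the path at M06-2X/6-311+G(d,p)//B3LYP-D3(BJ)/def2-SVP in the gas phase. The other one has a 29.8 kcal/mol barrier in electronic energy above the minimum at the reactant end of the path at ωB97X-D/6-311+G(d,p)//B3LYP-D3(BJ)/def2-SVP in the gas phase.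

Now the far end of the path, taking the levels in the same order. The ring and the open chain are separated by a reaction energy of -13.3 kcal/mol in electronic energy between the minima at the two ends of the path at B3LYP-D3(BJ)/def2-SVP in the gas phase. The first single point has a reaction energy of -12.6 kcal/mol in electronic energy between the minima at the two ends of the path at B3LYP/def2-SVP//B3LYP-D3(BJ)/def2-SVP in the gas phase. After it stands a reaction energy of -14.4 kcal/mol in electronic energy between the minima at the two ends of the path at B3LYP-D3(BJ)/def2-TZVP//B3LYP-D3(BJ)/def2-SVP in the gas phase. The pair with the shared basis set gives a reaction energy of -11.0 kcal/mol in electronic energy between the minima at the two ends of the path at M06-2X/6-311+G(d,p)//B3LYP-D3(BJ)/def2-SVP in the gas phase. Its second member gives a reaction energy of -6.9 kcal/mol in electronic energy between the minima at the two ends of the path at ωB97X-D/6-311+G(d,p)//B3LYP-D3(BJ)/def2-SVP in the gas phase.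

Back to the saddle point of this opening for the shifts, level by level. For the first single point, set against B3LYP-D3(BJ)/def2-SVP, B3LYP/def2-SVP//B3LYP-D3(BJ)/def2-SVP moves the barrier, counted from the minimum at the reactant end of the path, by 0.6 kcal/mol, which counts as about the same, both in electronic energy in the gas phase. For the second, set against B3LYP-D3(BJ)/def2-SVP, B3LYP-D3(BJ)/def2-TZVP//B3LYP-D3(BJ)/def2-SVP lowers the barrier, counted from the minimum at the reactant end of the path, by 1.5 kcal/mol, both in electronic energy in the gas phase. For the third, set against B3LYP-D3(BJ)/def2-SVP, M06-2X/6-311+G(d,p)//B3LYP-D3(BJ)/def2-SVP raises the barrier, counted from the minimum at the reactant end of the path, by 3.2 kcal/mol, both in electronic energy in the gas phase. For the fourth, set against B3LYP-D3(BJ)/def2-SVP, ωB97X-D/6-311+G(d,p)//B3LYP-D3(BJ)/def2-SVP raises the barrier, counted from the minimum at the reactant end of the path, by 5.3 kcal/mol, both in electronic energy in the gas phase.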